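In `[CH:3]#[N+:6][NH-:1]` the end atoms C3 and N1 each carry one hydrogen, with N6 between them. In `C[Si](C)(C)CC[C:5]#[CH:8]` the terminal carbon C8 carries one hydrogen, while C5 carries a two-carbon chain that ends in a trimethylsilyl group. The step as drawn is `[CH:3]#[N+:6][NH-:1].C[Si](C)(C)CC[C:5]#[CH:8]>>C[Si](C)(C)CC[c:5]1[nH:1][n:6][cH:3][cH:8]1`. As drawn, from left to right, this step is a 1,3-dipolar cycloaddition of a nitrile imine to an alkyne. Two bonds form, C3-C8 and N1-C5. They close the five-membered ring of `C[Si](C)(C)CCc1ccn[nH]1`.

The forecaster reasoned that this parent dipole was small, high in energy and very reactive. From the structures it should add easily even to an alkyne without activating groups. The forecaster judged the chain's trimethylsilyl group too remote to raise the barrier by much. The forecaster expected the reaction energy to stem from two pi bonds giving way to two sigma bonds and an aromatic ring. It also thought that the poor stabilisation of the dipole would enlarge the release of energy.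

To put numbers on the step, energies are given in electronic energy at ωB97M-V/def2-TZVP//B3LYP-D3(BJ)/def2-SVP in the gas phase and a barrier is counted from the separated molecules, unless something else is named. The calculation gives a barrier that comes to 9.5 kcal/mol above the separated molecules, in electronic energy at ωB97M-V/def2-TZVP//B3LYP-D3(BJ)/def2-SVP in the gas phase. The blind forecast of 9.0 kcal/mol for the barrier in electronic energy above the separated molecules at ωB97M-V/def2-TZVP//B3LYP-D3(BJ)/def2-SVP in the gas phase came out 0.5 kcal/mol too low, which counts as a hit.

The same saddle point carries other numbers in other kinds of energy. The zero-point correction leads to a barrier that comes to 10.4 kcal/mol above the separated molecules, in electronic energy with zero-point energy at ωB97M-V/def2-TZVP//B3LYP-D3(BJ)/def2-SVP in the gas phase. The enthalpy of activation is the enthalpy difference between the saddle point and the separated molecules, with thermal energy and the pressure-volume term included. Its value appears as a barrier that comes to 10.0 kcal/mol above the separated molecules, in enthalpy at ωB97M-V/def2-TZVP//B3LYP-D3(BJ)/def2-SVP in the gas phase. Free energy comes next, with a barrier that comes to 21.2 kcal/mol above the separated molecules, in free energy (harmonic, 1 atm) at ωB97M-V/def2-TZVP//B3LYP-D3(BJ)/def2-SVP in the gas phase. Treating the low modes separately gives a barrier that comes to 22.0 kcal/mol above the separated molecules, in free energy (low modes after Grimme, 1 atm) at ωB97M-V/def2-TZVP//B3LYP-D3(BJ)/def2-SVP in the gas phase. A change of standard state gives a barrier that comes to 19.3 kcal/mol above the separated molecules, in free energy (harmonic, 1 M) at ωB97M-V/def2-TZVP//B3LYP-D3(BJ)/def2-SVP in the gas phase. Both treatments at once give a barrier that comes to 20.1 kcal/mol above the separated molecules, in free energy (low modes after Grimme, 1 M) at ωB97M-V/def2-TZVP//B3LYP-D3(BJ)/def2-SVP in the gas phase.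

The level of theory is the other thing that moves this number. Keeping the structures of the saddle point and of the minima on both sides as B3LYP-D3(BJ)/def2-SVP gave them, the barrier in electronic energy above the separated molecules in the gas phase is 6.5 kcal/mol at B3LYP-D3(BJ)/def2-SVP, 9.6 kcal/mol at B3LYP/6-31G(d), 8.4 kcal/mol at B3LYP-D3(BJ)/def2-TZVP, 11.2 kcal/mol at ωB97X-D/def2-TZVP and 9.5 kcal/mol at ωB97M-V/def2-TZVP. Measured from the level of the geometries, in electronic energy in the gas phase, the change from B3LYP-D3(BJ)/def2-SVP to B3LYP/6-31G(d)//B3LYP-D3(BJ)/def2-SVP raises the barrier, counted from the separated molecules, by 3.1 kcal/mol. Likewise, in electronic energy in the gas phase, the change from B3LYP-D3(BJ)/def2-SVP to B3LYP-D3(BJ)/def2-TZVP//B3LYP-D3(BJ)/def2-SVP raises the barrier, counted from the separated molecules, by 1.9 kcal/mol. In the same comparison, in electronic energy in the gas phase, the change from B3LYP-D3(BJ)/def2-SVP to ωB97X-D/def2-TZVP//B3LYP-D3(BJ)/def2-SVP raises the barrier, counted from the separated molecules, by 4.7 kcal/mol.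

The step ends at the product. The path closes with a reaction energy of -105.5 kcal/mol between the minima at the two ends of the path, in electronic energy at ωB97M-V/def2-TZVP//B3LYP-D3(BJ)/def2-SVP in the gas phase. The level of the geometries has a reaction energy of -102.3 kcal/mol between the minima at the two ends of the path, in electronic energy at B3LYP-D3(BJ)/def2-SVP in the gas phase. The calculation also yields a reaction energy of -112.5 kcal/mol between the separate, relaxed molecules of the two sides, in electronic energy at ωB97M-V/def2-TZVP//B3LYP-D3(BJ)/def2-SVP in the gas phase. As for the energy released, the blind forecast of -86.0 kcal/mol for the reaction energy in electronic energy between the separate, relaxed molecules of the two sides at ωB97M-V/def2-TZVP//B3LYP-D3(BJ)/def2-SVP in the gas phase came out 26.5 kcal/mol too high.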